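I read the two partners as drawn. The diene `[CH2:1]=[CH:9]/[CH:3]=[CH:7]/Cl` carries a chlorine on C7, and its other end, C1, is a plain methylene. C3 and C9 lie between them. The ring partner `O=C1[CH:6]=[CH:4]C(=O)C(Br)=C1` is a six-membered ring with two carbonyl groups and two ring double bonds. One of these bears the bromine. The other one, C6-C4, bears only hydrogens, and each of its carbons sits next to a carbonyl carbon. That is the one which reacts.

Now the bonds. C1-C6 forms. C7-C4 forms. C1-C9 drops to a single bond, C3-C7 drops to a single bond, and C6-C4 drops to a single bond. C9-C3 rises to a double bond. The reacting atoms make a ring of six atoms at the transition state, and its shape is endo. The product is `O=C1C(Br)=CC(=O)[C@@H]2CC=C[C@H](Cl)[C@H]12`.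

How high is the barrier? And from where do I count it? I fix the convention before any number: the level is ωB97M-V/def2-TZVP//B3LYP-D3(BJ)/def2-SVP in the gas phase and the energies are given in electronic energy, unless something else is named; a barrier is counted from the separated molecules.

With that settled, the saddle point stands for a 13.2 kcal/mol barrier in electronic energy above the separated molecules at ωB97M-V/def2-TZVP//B3LYP-D3(BJ)/def2-SVP in the gas phase.

What if the two partners have already met? Counting from there, I get a 16.2 kcal/mol barrier in electronic energy above the complex of the two partners at ωB97M-V/def2-TZVP//B3LYP-D3(BJ)/def2-SVP in the gas phase.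

How far apart do the two zeros lie at the level of the geometry itself? There, counted from the complex of the two partners the barrier in electronic energy at B3LYP-D3(BJ)/def2-SVP in the gas phase is 6.5 kcal/mol higher than counted from the separated molecules. The depth of the complex is no sharp number here: in a double-zeta basis close partners borrow each other's basis functions, and that lowers both the complex and the transition state by a few kcal/mol against the separated molecules.

Next question: what do other levels say on the same geometries? Side by side, with the saddle point and the minima on both sides kept as optimised at B3LYP-D3(BJ)/def2-SVP, the barrier in electronic energy above the separated molecules in the gas phase comes to 5.9 kcal/mol at B3LYP-D3(BJ)/def2-SVP, 7.0 kcal/mol at PBE0-D3(BJ)/def2-TZVP, 10.8 kcal/mol at ωB97X-D/def2-SVP and 13.2 kcal/mol at ωB97M-V/def2-TZVP.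

I take the shifts against the geometry's own level one at a time. As for one of them, going from B3LYP-D3(BJ)/def2-SVP to PBE0-D3(BJ)/def2-TZVP//B3LYP-D3(BJ)/def2-SVP, in electronic energy in the gas phase, raises the barrier, counted from the separated molecules, by 1.1 kcal/mol. As for another, going from B3LYP-D3(BJ)/def2-SVP to ωB97X-D/def2-SVP//B3LYP-D3(BJ)/def2-SVP, in electronic energy in the gas phase, raises the barrier, counted from the separated molecules, by 4.9 kcal/mol.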